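Start with what sits around the reacting atoms in `CN(C)C(=O)[C@@]1(C)C[C@H:3]2[N:4]=[N:7][C@@H:6]1[CH:1]=[N:8]2>>CN(C)C(=O)[C@@]1(C)C[CH:3]=[N:8][CH:1]=[CH:6]1.[N:7]#[N:4]`. The bridgehead carbons C3 and C6 each carry one hydrogen. C3 has a methylene group as its neighbour. C6 has a quaternary carbon as its neighbour, and that carbon bears a methyl group and the dimethylamide group and is bonded to the same methylene. The two bridgeheads are tied by three bridges of two atoms each: N4 and N7 joined by a double bond, C1 and N8 joined by a double bond, and the two-carbon bridge that holds the substituents. Reading across the arrow, C6-N7 breaks and N4-C3 breaks, and the two nitrogens leave as `N#N`. C6-C1 rises to a double bond, C3-N8 rises to a double bond, and N8-C1 drops to a single bond. That leaves the six-membered ring of `CN(C)C(=O)[C@]1(C)C=CN=CC1`, and the methyl and dimethylamide groups come through the arrow untouched.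

The step drawn here, read from left to right, is a retro-Diels-Alder loss of dinitrogen from the bicyclic adduct of an azine and an alkene.

For anyone planning to make or keep this adduct, a few questions come up. How high is the barrier to losing nitrogen? From which structure is that barrier counted? Does the figure stay put when the energy method changes and the geometries do not? And where does the step end up?

Energies are given in electronic energy at ωB97M-V/def2-TZVP//B3LYP-D3(BJ)/def2-SVP in the gas phase, unless something else is named, and a barrier is counted from the reactant at its lowest located minimum. For this adduct the calculation finds a barrier in electronic energy above the reactant at its lowest located minimum at ωB97M-V/def2-TZVP//B3LYP-D3(BJ)/def2-SVP in the gas phase that comes to 12.2 kcal/mol.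

A second starting point exists, namely the minimum that the path itself reaches on the reactant side. Taken that way, the same saddle point stands at a barrier in electronic energy above the minimum at the reactant end of the path at ωB97M-V/def2-TZVP//B3LYP-D3(BJ)/def2-SVP in the gas phase that comes to 10.6 kcal/mol.

Now hold the structures and swap the energy method. Keeping the structures of the saddle point and of the minima on both sides as B3LYP-D3(BJ)/def2-SVP gave them, the barrier in electronic energy above the reactant at its lowest located minimum in the gas phase is 8.1 kcal/mol at B3LYP-D3(BJ)/def2-SVP, 11.3 kcal/mol at M06-2X/def2-TZVP, 11.3 kcal/mol at PBE0-D3(BJ)/def2-TZVP, 12.3 kcal/mol at ωB97X-D/6-311+G(d,p) and 12.2 kcal/mol at ωB97M-V/def2-TZVP.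

Each method can then be held against the one that supplied the geometries. Going from B3LYP-D3(BJ)/def2-SVP to M06-2X/def2-TZVP//B3LYP-D3(BJ)/def2-SVP, in electronic energy in the gas phase, raises the barrier, counted from the reactant at its lowest located minimum, by 3.2 kcal/mol. Next in line, going from B3LYP-D3(BJ)/def2-SVP to PBE0-D3(BJ)/def2-TZVP//B3LYP-D3(BJ)/def2-SVP, in electronic energy in the gas phase, raises the barrier, counted from the reactant at its lowest located minimum, by 3.2 kcal/mol. The last comparison is this one: going from B3LYP-D3(BJ)/def2-SVP to ωB97X-D/6-311+G(d,p)//B3LYP-D3(BJ)/def2-SVP, in electronic energy in the gas phase, raises the barrier, counted from the reactant at its lowest located minimum, by 4.2 kcal/mol.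

That leaves the end of the step. The step has a -35.5 kcal/mol reaction energy in electronic energy between the minima at the two ends of the path at B3LYP-D3(BJ)/def2-SVP in the gas phase. It also has a -38.2 kcal/mol reaction energy in electronic energy between the minima at the two ends of the path at ωB97M-V/def2-TZVP//B3LYP-D3(BJ)/def2-SVP in the gas phase.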